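A: Here is the drawing: `c12n(nc(o1)-c1ccccc1)c(=O)c(c[n:3]2)-n1c2ccccc2cc1.c1c(F)ccc([CH2:6][Br:1])c1>>c1c2ccccc2n(-c2c(=O)n3nc(oc3[n+:3]([CH2:6]c3ccc(F)cc3)c2)-c2ccccc2)c1.[Br-:1]`. C6 is a methylene carbon carrying Br1 and a fluorophenyl ring. The core of the substrate is a six-membered ring fused to a five-membered ring, and the five-membered ring bears a phenyl group and holds one oxygen. N3 lies in the ring that holds the carbonyl group and carries no substituent. Its neighbours are a ring carbon bearing hydrogen and the fusion carbon, which is also bonded to the ring oxygen and a ring nitrogen.

B: And one atom further out?

A: Past that hydrogen-bearing carbon stands the carbon with the indole group, attached through the indole nitrogen.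

B: What has to change?

A: N3-C6 forms and C6-Br1 breaks, in the same step. In the product N3 carries a formal positive charge, and bromide stands apart as an anion. In kind, the step is a substitution of halide by a pyridine-type nitrogen.

B: So what are the two distances at the saddle point, how much bond is there, and which partner gives electrons?

A: For comparison, the fluorobenzyl bromide has a C6-Br1 distance of 1.97 Å at the path's start, and the product has N3-C6 measuring 1.49 Å in the path's last minimum. The transition state has 1.87 Å for N3-C6 and 2.67 Å for C6-Br1 at the saddle point.

B: How much bonding do those distances carry?

A: For the bonding, GFN2-xTB provided charges and Wiberg bond orders. The computation returns N3-C6 with a bond order of 0.41 at the saddle point, beside C6-Br1 with a bond order of 0.38.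

B: And the electrons?

A: In the calculation, the substrate has given up charge at the saddle point, and the fluorobenzyl bromide has taken up charge at the transition state.

B: How high is the step?

A: The neural network potential OrbMol v2 gave energies and geometries. For the energies, the scale is gas-phase electronic energy, from the separate molecules, save where noted. This step has a 29.8 kcal/mol barrier. The barrier is that of a single initial conformer. The potential mimics ωB97M-V with def2-TZVPD.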